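The ring of atoms in which the bonds change is where we begin, and we put the whole step on the board: `CC[C:6]#[N+:3][O-:4].FC(F)(F)[C:1]#[CH:9]>>CC[c:6]1[n:3][o:4][c:1](C(F)(F)F)[cH:9]1`. Five reacting atoms make up that ring. C6, N3 and O4 come from `CC[C:6]#[N+:3][O-:4]`, with an ethyl group on C6. C1 and C9 come from `[CH:9]#[C:1]C(F)(F)F`, where C1 carries the trifluoromethyl group and C9 carries a hydrogen. The step drawn here, read from left to right, is a 1,3-dipolar cycloaddition of a nitrile oxide to an alkyne.

Let us read the drawing slowly. In the nitrile oxide, C6 and N3 are joined by a triple bond, N3 bears a formal plus charge and O4 a formal minus charge. In the alkyne, C1 and C9 are joined by a triple bond too. Two bonds form, C6-C9 and O4-C1, and they close the ring. The carbon end of the nitrile oxide meets the hydrogen-bearing carbon of the alkyne, and the oxygen end meets the carbon with the trifluoromethyl group. Walking round the drawn product, we pass C6, N3, O4, C1 and C9 and arrive back at C6, a ring of five atoms. The ethyl group stays on C6, the trifluoromethyl group stays on C1, and the hydrogen stays on C9. The formal charges are gone from the drawn product: N3 and O4 both stand neutral there.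

Some conventions come next. The setting, unless another is named: electronic energy, B3LYP-D3(BJ)/def2-SVP, the gas phase, with a barrier measured from the complex of the two partners. The bond orders are of Wiberg's kind, in the IAO basis.

Where on the path does the transition state lie? The transition state lies at 24% of the stretch of the path in which the bonds change. How high does that point stand? The calculation gives a barrier of 11.8 kcal/mol above the complex of the two partners, in electronic energy at B3LYP-D3(BJ)/def2-SVP in the gas phase. Beside it the calculation places a barrier of 14.1 kcal/mol above the complex of the two partners, in electronic energy at ωB97M-V/def2-TZVP//B3LYP-D3(BJ)/def2-SVP in the gas phase. How far have the two forming bonds come at that point? Early or late is judged here by the bond orders: on average the two forming bonds have come 18% of their way at the transition state (early under 40%, late over 60%), which makes it early; the place on the way, in per cent of the stretch, is a second measure. Along the path the bonds change in one stage.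

Beyond the barrier, what lengths and bond orders do C6-C9 and O4-C1 have? 49% of the way along the stretch of the path in which the bonds change, the electronic energy at B3LYP-D3(BJ)/def2-SVP in the gas phase lies 0.6 kcal/mol above the complex of the two partners; C6-C9 measures 1.90 Å (bond order 0.67), O4-C1 measures 2.09 Å (0.47). We keep our eyes on C6-C9 and O4-C1 for the next point. 96% of the way along that stretch, the energy lies at -62.9 kcal/mol; C6-C9 measures 1.48 Å (bond order 1.17), O4-C1 measures 1.49 Å (1.03).

The path goes on beyond the point at 96% of that stretch: the energy there is still 17.5 kcal/mol above the minimum at the product end of the path. The computed path has a reaction energy that comes to -80.4 kcal/mol between the minima at the two ends of the path, in electronic energy at B3LYP-D3(BJ)/def2-SVP in the gas phase.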